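`[Rh+2:3]<-1<-2<-3<-4([O:2]C(C)=[O:1])(<-[n:6]5c6CCCCc6nnc5-c5[cH:5]cccn5)<-[cH]5[cH]4[cH-]3[cH]2[cH]15`

The organic partner is a pyridine that carries a triazine ring on the carbon beside its nitrogen, with a saturated carbocycle fused to the far edge of the triazine, and it is bound to Rh3 through the triazine nitrogen N6. The pyridine carbon C5, which bears H5, sits next to the carbon joining the two rings. The step is drawn here: `[Rh+2:3]<-1<-2<-3<-4([O:2]C(C)=[O:1])(<-[n:6]5c6CCCCc6nnc5-c5[cH:5]cccn5)<-[cH]5[cH]4[cH-]3[cH]2[cH]15>>[Rh+2:3]<-1<-2<-3<-4<-5(<-[O:2]=C(C)[OH:1])(<-[cH]6[cH]4[cH]1[cH]3[cH-]26)[c:5]1cccnc1-c1nnc2CCCCc2[n:6]51` By the drawing, Rh3-C5 and H5-O1 form, and C5-H5 breaks. The step is a metalation of an aromatic carbon by rhodium, with the proton passed to a bound carboxylate. At the start Rh3 holds cyclopentadienyl and acetate. At the start C5 is within reach of Rh3, a contact that is not drawn. The whole is a cation with one charge, treated without a counterion. The neural network potential OrbMol v2 yielded both geometries and energies. A blind forecast preceded the calculation; it had the structures, the kind of step and a remark on the starting form, and no number.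

The forecaster took the cationic rhodium centre with its bare cyclopentadienyl ring to be fairly electrophilic, and reasoned that N6 held the substrate with C5 placed against Rh3, so that much of the cost of opening a site and twisting the two rings was already paid. It saw O1, free on the acetate bound through O2, able to swing toward H5 in a compact ring arrangement. What remained, it judged, was mainly bringing the two heteroaryl rings toward one plane and moving the proton. The electron-poor pyridine ring weakened donation to the metal but made H5 more acidic, and it took these effects to offset each other, which pointed to a modest barrier. At the top of the barrier it pictured the rhodium-carbon bond nearly formed and the proton well along its path. For the final form it weighed the strong rhodium-aryl bond and the chelate against the weaker donation of neutral acetic acid and some chelate strain, and settled on a slightly exothermic step.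

In the final form C5 and N6 both sit on Rh3 as a chelate, and acetic acid stays on the metal through O2. Rh3-C5 goes from 2.51 Å in the starting form to 2.20 Å at the top of the barrier and to 2.03 Å in the final form. The forecast of 2.19 Å for Rh3-C5 in the transition state lay 0.01 Å too short. C5-H5 is 1.09 Å in the starting form and 1.27 Å at the top of the barrier. For C5-H5 at the transition state the forecast stood at 1.34 Å, 0.07 Å too long. H5-O1 is 1.40 Å at the top of the barrier and 0.98 Å in the final form. The angle C5-H5-O1 measures 167° at the top of the barrier. Rh3-O2 is 2.02 Å in the starting form, 2.06 Å at the top of the barrier and 2.14 Å in the final form. Rh3-N6 keeps the value 2.10 Å from start to end. The angle N6-Rh3-C5 is 78° at the top of the barrier and 79° in the final form. OrbMol v2 imitates ωB97M-V/def2-TZVPD; a small network taught at this level on like steps corrected the electronic energies. Zero-point energy is left out of the electronic energies, while a hydrogen moves in this step. Counting starts at the first minimum, in gas-phase electronic energy. The computation returns an activation barrier of 5.9 kcal/mol. The barrier rests on one starting conformer. The barrier counts from the form with one free carboxylate arm, not from the chelate. The forecast of 10.0 kcal/mol for the barrier turned out 4.1 kcal/mol too high. Counted from the start, the final form is 14.2 kcal/mol lower, which leaves an activation barrier of 20.1 kcal/mol for the way back. The guess of -3.0 kcal/mol for end minus start ended up 11.2 kcal/mol too high.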